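`CO[C:5](=[CH2:2])[O:3][CH2:4][C:1]#[C:9]c1cccc(F)c1>>CO[C:5]([CH2:2][C:9](c1cccc(F)c1)=[C:1]=[CH2:4])=[O:3]`

`CO[C:5](=[CH2:2])[O:3][CH2:4][C:1]#[C:9]c1cccc(C#N)c1>>CO[C:5]([CH2:2][C:9](c1cccc(C#N)c1)=[C:1]=[CH2:4])=[O:3]`

As drawn, from left to right, either reaction is a propargyl Claisen-type [3,3]-sigmatropic rearrangement to an allene.

The reacting chain is the same in the 3-fluorophenyl member and the 3-cyanophenyl member. C5 carries a methoxy group, a double bond to the methylene carbon C2, and a single bond to O3. From O3 a single bond runs to the methylene carbon C4, and C4 is attached to the alkyne carbon C1, which is triple-bonded to C9. Each reactant is a ketene acetal with a propargyl group on O3. The six atoms C2, C5, O3, C4, C1 and C9 make up one unbranched chain, and in both reactions its two ends are joined: C2-C9 forms and O3-C4 breaks. In the same step, C2-C5 drops to a single bond, and C5-O3 and C4-C1 each rise to a double bond. C1-C9, a triple bond in the reactant, is a double bond in the product. The one group that is changed is the substituent on the aryl ring attached to C9, an atom that gains a bond. That ring carries fluorine in the 3-fluorophenyl member and a cyano group in the 3-cyanophenyl member, meta to the ring carbon bonded to C9. This substituent stands on neither a reacting atom nor a neighbour of one. Each product is an allene, with C4 as its methylene end, C1 as its middle carbon, and C9 bearing the aryl ring and C2. C2 links C9 to C5, now the carbonyl carbon of a methyl ester.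

Gaps of 1.0 kcal/mol or less are left uncalled; all barriers here are electronic energies in the gas phase; each structure is the one optimised at B3LYP-D3(BJ)/def2-SVP, whatever the level of its energy; for either member a barrier is the height above the reactant at its lowest located minimum. The 3-fluorophenyl member comes to a barrier of 25.7 kcal/mol at B3LYP/def2-SVP, the 3-cyanophenyl member to one of 25.1 kcal/mol: the two lie 0.6 kcal/mol apart, too close to call. At B3LYP-D3(BJ)/def2-SVP, the 3-fluorophenyl member has a barrier of 22.5 kcal/mol and the 3-cyanophenyl member one of 20.6 kcal/mol: the two lie 1.9 kcal/mol apart, and the 3-cyanophenyl member has the lower barrier. From B3LYP/def2-SVP to B3LYP-D3(BJ)/def2-SVP the 3-fluorophenyl member's barrier moves by -3.2 kcal/mol and the 3-cyanophenyl member's by -4.5 kcal/mol; with its sign, as the 3-cyanophenyl member's barrier less the 3-fluorophenyl member's, the gap reads -0.6 kcal/mol and then -1.9 kcal/mol: a move of 1.3 kcal/mol. Over 100 counted pairs, made of 73 reactions of this class, a single barrier moves by a median of 3.0 kcal/mol, the gap of a pair by a median of 0.7 kcal/mol, signs left aside; eight of ten gaps stay within 1.1 kcal/mol; of the 80 pairs with a called gap at B3LYP/def2-SVP the order is the same at B3LYP-D3(BJ)/def2-SVP for 66, the other way round for 3 and too close to call for 11; this pair is among those counted. Should a further pair of this class come up, the gap at B3LYP-D3(BJ)/def2-SVP is usually found within 1.1 kcal/mol of the gap at B3LYP/def2-SVP; a barrier by itself moves by 3.0 kcal/mol in the median, at least twice as far as a gap (0.7 kcal/mol); what is counted is what the change of level does to a pair's gap, not the error of either level. This pair's own move of the gap, 1.3 kcal/mol, lies beyond the 1.1 kcal/mol that covers eight cases of ten; the order of the two is too close to call at B3LYP/def2-SVP and called at B3LYP-D3(BJ)/def2-SVP, with the 3-cyanophenyl member the lower.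

How often such an estimate holds was counted on some computed cases of the class; for further cases it may hold less often.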